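The bonds to be made and broken are read off the reaction as drawn: `[CH2:8]=[O+:6][O-:5].COC[C:3](C)=[CH2:2]>>COC[C@@:3]1(C)[CH2:8][O:6][O:5][CH2:2]1`. As drawn, from left to right, this step is a 1,3-dipolar cycloaddition of a carbonyl oxide to an alkene.

Which bonds are new on the product side? C8-C3 forms between the carbon of the carbonyl oxide and the substituted alkene carbon. O5-C2 forms between the terminal oxygen and the methylene end of the alkene.

Which bonds change in the drawing beyond these? C8-O6 drops to a single bond, and C3-C2 drops to a single bond. No pair of bonded atoms comes apart.

What are the two reactants? `[CH2:8]=[O+:6][O-:5]` is a chain of C8, O6 and O5, with the positive charge on O6 and the negative charge on O5. C8 carries two hydrogens. In the alkene `[CH2:2]=[C:3](C)COC`, C3 carries a methyl group and a methoxymethyl group, and C2 carries two hydrogens.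

What is the product? `COCC1(C)COOC1` is a neutral five-membered ring with two adjacent ring oxygens.

The energies are electronic, in the gas phase; by reaction energy is meant the difference between the separate, relaxed molecules of the two sides; the geometries come from B3LYP-D3(BJ)/def2-SVP and stay the same at both levels. This step's reaction energy reads -67.7 kcal/mol at B3LYP-D3(BJ)/def2-SVP and -70.9 kcal/mol at ωB97M-V/def2-TZVP, a shift of -3.2 kcal/mol. In this class, with 241 steps counted, the median shift is -4.2 kcal/mol, with eight of ten between -5.1 kcal/mol and -3.0 kcal/mol; among those counted, this step lies inside that span. As to a further step of the class, take 4.2 kcal/mol off its reaction energy at B3LYP-D3(BJ)/def2-SVP to estimate the one at ωB97M-V/def2-TZVP, usually to within 1.2 kcal/mol, that span's farthest reach from its median; the margin tells how well the one level can stand in for the other in this class, not how accurate either is. This step by the rule: -67.7 kcal/mol less 4.2 kcal/mol comes to -71.9 kcal/mol, where ωB97M-V/def2-TZVP gives -70.9 kcal/mol; the difference, 1.0 kcal/mol, is inside the margin.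

How often such an estimate holds was counted on some computed cases of the class; for further cases it may hold less often.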